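On seeing the structures, the forecaster thought of a ring of four reacting atoms, and it reasoned that such an arrangement should offer poor orbital overlap. From that alone a high barrier was expected.

What do the drawings themselves show? The reactant is `C[O:7][C@H:5](O)[C:8](C)(C)[C:9]#N`. C5 carries the methoxy oxygen O7, a hydroxyl group and a hydrogen. Its neighbour C8 carries two methyl groups and the cyano carbon C9. The products are `C[C:8](C)=[CH:5]O` and `C[O:7][C:9]#N`. Setting the two sides next to each other, C5-O7 breaks, C8-C9 breaks, O7-C9 forms, and C8-C5 rises to a double bond.

What should soften the barrier, in the forecaster's view? The forecaster reasoned that the hydroxyl group on C5 would steady positive charge there as the methoxy oxygen departs. It reasoned also that the cyano carbon should be open to an oxygen lone pair. Against this help the forecaster thought the products would lie well above the reactant in energy. Weighing comparable four-centre reactions, the forecaster expected a barrier toward the bottom of their usual range.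

How long should the changing bonds be? The forecaster expected C5-O7 to be largely broken at the saddle point and guessed a strongly stretched distance. For O7-C9 it expected a bond only partly made, because it thought that oxygen would have to engage the cyano carbon before the strong C8-C9 bond could give.

And the look of the transition state? The forecaster reasoned that a strongly energy-consuming step should have a saddle point resembling the products, so it guessed a late one.

The saddle point and the energies are the RGD1 data set's: electronic energies at B3LYP-D3/TZVP in the gas phase, each side as the set optimised it, each molecule on its own. The set assigned the saddle point to this reaction with a trained classifier and reports no path followed from it at a DFT level. Bond orders (Wiberg, IAO basis) and IAO charges are ours, at B3LYP-D3(BJ)/def2-SVP on the set's geometries.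

Where does the methoxy oxygen stand with respect to the carbon it leaves? The optimised saddle point has C5-O7 at 1.99 Å at the transition state. On this distance, the forecast of 2.10 Å for C5-O7 was 0.11 Å too long, which counts as a hit.

And with respect to the carbon it takes up? The same structure shows O7-C9 at 1.55 Å, beside C8-C9 at 1.59 Å. The forecast of 1.75 Å for O7-C9 was 0.20 Å too long.

What do the bond orders add to the lengths? The analysis finds C5-O7 with a bond order of 0.36 and O7-C9 with a bond order of 0.67. The carbon-carbon bond to the cyano group appears as C8-C9 with a bond order of 0.80, and the bond order of C5-O7 at the transition state, 0.36, is smaller than that of C8-C9, 0.80. The bond between the two carbons of the coming alkene appears as C8-C5 with a bond order of 1.07 at the transition state.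

How far has each bond come in its own change? Bond by bond: C5-O7 stands at 63% of its change in bond order, and O7-C9 stands at 57% of its change in bond order. For the third, C8-C9 stands at 21% of its change in bond order. In the comparison of these shares, at the transition state, C5-O7 is further along than C8-C9, and at the transition state, O7-C9 is further along than C8-C9. As a mean, the three forming and breaking bonds have made 47% of their change in bond order on average at the transition state. Regarding the position of the saddle point between the two sides, the blind forecast that the transition state would be late does not hold: this is a central transition state.

How do the energies come out? For the two sides the calculation gives a reaction energy that comes to 35.0 kcal/mol. The way back has a reverse barrier above the separate products that comes to 34.7 kcal/mol. In the forward direction the saddle point stands at a barrier above the reactant that comes to 69.7 kcal/mol. Here the blind forecast of 85.0 kcal/mol for the barrier was 15.3 kcal/mol too high.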